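`O=C(C(F)(F)F)[C:9]1=C[CH:12]=[CH:8][CH2:11][CH2:5]1.N#C/[CH:6]=[CH:3]/C#N`

Two bonds to hydrogen have to be made, H11-C6 and H5-C3, and two have to be broken, H11-C11 and C5-H5, in the reaction `O=C(C(F)(F)F)[C:9]1=C[CH:12]=[CH:8][CH2:11][CH2:5]1.N#C/[CH:6]=[CH:3]/C#N>>O=C(C(F)(F)F)[c:9]1c[cH:12][cH:8][cH:11][cH:5]1.N#C[CH2:6][CH2:3]C#N`. As drawn, from left to right, this step is a transfer of two hydrogens from a dihydroarene to an alkene, drawn as one step.

The first molecule on the left is a ketone whose carbonyl carbon carries a trifluoromethyl group and a six-membered carbocycle. That ring has two carbon-carbon double bonds and two adjacent methylene groups. C9 is the ring atom bonded to the carbonyl carbon, and C5, the methylene carbon next to it, bears H5. C11, the other methylene carbon, bears H11 and is bonded to C8, which is doubly bonded to C12. The second molecule on the left is fumaronitrile, a trans alkene in which C6 and C3 each carry one cyano group and one hydrogen.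

The right side has two molecules as well. The first is 2,2,2-trifluoroacetophenone, in which the same six carbons form a benzene ring, with C11 and C5 bearing one hydrogen each. C11-C5, C11-C8 and C5-C9, all single on the left, gain double-bond character in that ring, and C12-C8, drawn double on the left, becomes one of its ring bonds. The second is succinonitrile, where C6 and C3 are methylene carbons, each with its cyano group. C6-C3 drops to a single bond.

Electronic energies in the gas phase are used throughout; both levels are run on one set of geometries, from B3LYP-D3(BJ)/def2-SVP; by reaction energy is meant the difference between the separate, relaxed molecules of the two sides. This step's reaction energy reads -36.5 kcal/mol at M06-2X/def2-TZVP and -36.3 kcal/mol at ωB97M-V/def2-TZVP: a shift of +0.2 kcal/mol. For this class (42 counted steps), the shift has its median at +0.6 kcal/mol; +0.4 kcal/mol to +0.8 kcal/mol holds eight of ten; this step is among those counted and lies under that span. For a further step of this class, add 0.6 kcal/mol to the value at M06-2X/def2-TZVP, and the result estimates its reaction energy at ωB97M-V/def2-TZVP, with a margin of 0.2 kcal/mol (how far the span above reaches from its median); that margin is on the change of level alone. This step by the rule: -36.5 kcal/mol plus 0.6 kcal/mol comes to -35.9 kcal/mol, against -36.3 kcal/mol at ωB97M-V/def2-TZVP, a gap of 0.4 kcal/mol, outside the margin.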